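Which bonds change in this step, and how high is its barrier? In `CC(=O)O[C@H]1C[C@@H:9]2[CH:5]=[CH:4][C@H:1]1[C:7](=O)[O:6]2>>O=[C:7]=[O:6].CC(=O)O[C@H]1C[CH:9]=[CH:5][CH:4]=[CH:1]1`, the bridgehead C1 bears the carbonyl carbon C7 and stands next to the ring carbon that carries the acetoxy group, while the bridgehead C9 bears the ring oxygen O6 and stands next to a methylene group. The step drawn here, read from left to right, is a retro-Diels-Alder loss of carbon dioxide from the bicyclic adduct of a 2-pyrone and an alkene. The reactant `CC(=O)O[C@H]1C[C@@H:9]2[CH:5]=[CH:4][C@H:1]1[C:7](=O)[O:6]2` has three bridges of two atoms each between C1 and C9: the lactone unit of C7 and O6, the alkene carbons C4 and C5, and the saturated pair with the acetoxy group. C4 is bonded to C1 and C5 to C9, and each of C1, C4, C5 and C9 carries one hydrogen. Two bonds break, C1-C7 and C9-O6. O6-C7 rises to a double bond, and C7 with its two oxygens is carbon dioxide, `O=C=O`. C1-C4 and C5-C9 rise to double bonds, and C4-C5 drops to a single bond. The other product, `CC(=O)O[C@@H]1[CH:1]=[CH:4][CH:5]=[CH:9]C1`, is a cyclohexadiene, with C1 and C9 now alkene carbons. In this class one molecule passes through the saddle point; level, geometries and harmonic frequencies: B3LYP-D3(BJ)/def2-SVP, gas phase; both barriers count from the reactant at its lowest located minimum. The zero-point energy is the vibrational energy left at absolute zero; the saddle point's share less the starting point's is added to the electronic barrier. The electronic barrier of this step, 31.2 kcal/mol, becomes 28.6 kcal/mol with zero-point energy: the correction amounts to -2.6 kcal/mol. 413 steps of the class are counted: their median correction is -2.6 kcal/mol, and four of five run from -2.7 kcal/mol to -2.4 kcal/mol; this step's correction lies inside that range. To estimate a further step of this class, take 2.6 kcal/mol off its electronic barrier and expect to be within 0.2 kcal/mol, as for at least four in five counted steps. 31.2 kcal/mol less 2.6 kcal/mol leaves 28.6 kcal/mol; computed: 28.6 kcal/mol; the gap, 0.0 kcal/mol, lies inside the margin. On the same geometries the more reliable ωB97M-V/def2-TZVP gives this step an electronic barrier of 38.4 kcal/mol.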